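In `C=[CH:6][O:3][CH:5]=O` a formyl group sits on O3 and a vinyl group on the other side of the same oxygen, and the reaction as drawn is `C=[CH:6][O:3][CH:5]=O>>O=[C:5]=[O:3].C=[CH2:6]`. In this step a carbon-hydrogen bond forms, a carbon-hydrogen bond breaks, a carbon-oxygen bond breaks and a carbon-oxygen single bond becomes a double bond; the steps of its class, steps that start from one molecule, taken from two public data sets and computed anew, all share this pattern of bonds between the same elements. Membership goes by the changing bonds and by which of them share an atom, not by what else the molecule bears; the largest member has 9 non-hydrogen atoms. The reactant is vinyl formate, the vinyl ester of formic acid. Its formyl carbon C5 carries three atoms: H5, a carbonyl oxygen and the bridging oxygen O3. O3 links C5 to C6, the inner carbon of the vinyl group. C6 bears one hydrogen and is double-bonded to a terminal methylene carbon. H5 is the atom that changes partners: the C5-H5 bond breaks and the C6-H5 bond forms. The C6-O3 bond breaks, and the C5-O3 bond rises to a double bond. At the saddle point H5, C5, O3 and C6 form a ring of four atoms. The step gives two small molecules: carbon dioxide, `O=[C:5]=[O:3]`, in which C5 now bears two double bonds to oxygen, one of them to O3, and ethene, `C=[CH2:6]`, in which C6 now bears the former H5 beside its original hydrogen. Both barriers are electronic energies in the gas phase, counted from the minimum at the reactant end of the path, on geometries from B3LYP-D3(BJ)/def2-SVP. -3.3 kcal/mol: by so much this step's barrier moves from M06-2X/def2-TZVP, 81.0 kcal/mol, to ωB97M-V/def2-TZVP, 77.7 kcal/mol. In its class, 64 steps computed alike, the same change comes to -2.3 kcal/mol in the median and to between -2.9 kcal/mol and -1.5 kcal/mol in eight of ten: this step lies under the lower end of that span. The barrier at ωB97M-V/def2-TZVP of a next step computed alike is estimated by its barrier at M06-2X/def2-TZVP with the class's median added, give or take 0.8 kcal/mol: it held in eight of ten or more of these steps. If nothing is added, this step's barrier at M06-2X/def2-TZVP is 3.3 kcal/mol off the one at ωB97M-V/def2-TZVP; once the median is added the distance is 1.0 kcal/mol (the sum: 78.7 kcal/mol): outside the allowance. This step is one of the 64 steps counted.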